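In the step `C[C@@H:3]([O:4][CH:8]=[CH2:9])[C:6]#[C:1]Cc1ccccc1>>C[CH:3]=[C:6]=[C:1](Cc1ccccc1)[CH2:9][CH:8]=[O:4]`, C3 carries a methyl group and a hydrogen, O4 links C3 to the vinyl unit C8-C9, and the alkyne C6-C1 joins C3 to C1, which bears a benzyl group. The new bond C9-C1 forms and O4-C3 breaks, closing no ring in the product. At the transition state the reacting atoms form a ring of six atoms. C8-O4 rises to a double bond, C3-C6 rises to a double bond, C6-C1 drops to a double bond, and C9-C8 drops to a single bond. C3, C6 and C1 end as an allene, and C8 with O4 ends as an aldehyde.

As drawn, from left to right, this step is a propargyl Claisen-type [3,3]-sigmatropic rearrangement to an allene.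

In the computed transition state, the group on the carbon losing its bond to oxygen is pseudo-equatorial: seen along the breaking bond, it lies farther than that carbon's hydrogen from the carbon beyond the oxygen; the pseudo-axial arrangement was not computed, so this barrier is that of the pseudo-equatorial arrangement alone and is not shown to be the reaction's lowest.

What should the climb cost, judging from these structures? The forecaster reasoned that the linear alkyne must bend toward an allene geometry, and that this should put the barrier above that of the all-alkene counterpart. The forecaster thought the methyl group on C3 would help slightly by supporting partial positive character there. The forecaster judged the benzyl group on C1 an electronic spectator.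

And what should the step release? The forecaster reasoned that a strong carbonyl double bond would replace a weaker carbon-oxygen single bond and the enol ether double bond. The forecaster argued that the new carbon-carbon single bond would add to this gain, and that the allene would temper it.

How high is the barrier, then? Energies are given in electronic energy at ωB97M-V/def2-TZVP//B3LYP-D3(BJ)/def2-SVP in the gas phase, unless something else is named, and a barrier is counted from the reactant at its lowest located minimum. For this saddle point the calculation arrives at a barrier of 31.9 kcal/mol in electronic energy above the reactant at its lowest located minimum at ωB97M-V/def2-TZVP//B3LYP-D3(BJ)/def2-SVP in the gas phase. The blind forecast of 31.0 kcal/mol for the barrier in electronic energy above the reactant at its lowest located minimum at ωB97M-V/def2-TZVP//B3LYP-D3(BJ)/def2-SVP in the gas phase came out 0.9 kcal/mol too low, which counts as a hit.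

What happens to that figure as the kind of energy changes? With zero-point energy included, the saddle point stands at a barrier of 30.1 kcal/mol in electronic energy with zero-point energy above the reactant at its lowest located minimum at ωB97M-V/def2-TZVP//B3LYP-D3(BJ)/def2-SVP in the gas phase. Enthalpy comes next, with a barrier of 29.8 kcal/mol in enthalpy above the reactant at its lowest located minimum at ωB97M-V/def2-TZVP//B3LYP-D3(BJ)/def2-SVP in the gas phase.

The free energy of activation is the difference in free energy between the transition state and the reactant, the quantity that enters the rate constant of transition state theory. Here the calculation yields a barrier of 30.9 kcal/mol in free energy (harmonic, 1 atm) above the reactant at its lowest located minimum at ωB97M-V/def2-TZVP//B3LYP-D3(BJ)/def2-SVP in the gas phase. At the geometry's own level, going from electronic energy to free energy (harmonic, 1 atm) at B3LYP-D3(BJ)/def2-SVP in the gas phase moves the barrier, counted from the reactant at its lowest located minimum, by 1.0 kcal/mol, which counts as about the same. The treatment of the low modes is the next choice, and it leads to a barrier of 30.6 kcal/mol in free energy (low modes after Grimme, 1 atm) above the reactant at its lowest located minimum at ωB97M-V/def2-TZVP//B3LYP-D3(BJ)/def2-SVP in the gas phase. The standard state is the remaining choice. With harmonic modes it brings a barrier of 30.9 kcal/mol in free energy (harmonic, 1 M) above the reactant at its lowest located minimum at ωB97M-V/def2-TZVP//B3LYP-D3(BJ)/def2-SVP in the gas phase. With the Grimme treatment it brings a barrier of 30.6 kcal/mol in free energy (low modes after Grimme, 1 M) above the reactant at its lowest located minimum at ωB97M-V/def2-TZVP//B3LYP-D3(BJ)/def2-SVP in the gas phase.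

Where does the step lead? The path ends with a reaction energy of -19.1 kcal/mol in electronic energy between the minima at the two ends of the path at ωB97M-V/def2-TZVP//B3LYP-D3(BJ)/def2-SVP in the gas phase. The geometry's level has a reaction energy of -21.0 kcal/mol in electronic energy between the minima at the two ends of the path at B3LYP-D3(BJ)/def2-SVP in the gas phase. The calculation also has a reaction energy of -18.6 kcal/mol in electronic energy between the separate, relaxed molecules of the two sides at ωB97M-V/def2-TZVP//B3LYP-D3(BJ)/def2-SVP in the gas phase. The blind forecast of -17.0 kcal/mol for the reaction energy in electronic energy between the separate, relaxed molecules of the two sides at ωB97M-V/def2-TZVP//B3LYP-D3(BJ)/def2-SVP in the gas phase came out 1.6 kcal/mol too high, which counts as a hit.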